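What can be read off the drawings before any number is asked for? The hydrogen member is `C=[N:3][NH:8][CH:9]=[O:4]` and the amino member is `C=[N:3][NH:8][C:9](N)=[O:4]`. In both, C9 is bonded to N8 and doubly bonded to O4, and N8 is bonded to N3, which bears a methylene group. The products are `[H]/[N:8]=[CH:9]/[O:4][N:3]=C` and `[H]/[N:8]=[C:9](\N)[O:4][N:3]=C`. Between reactant and product, O4-N3 forms and N3-N8 breaks. The reacting atoms N3, N8, C9 and O4 make a ring of four atoms at the transition state. The one change sits on C9: a hydrogen in one case, an amino group in the other. C9 itself is in the ring and is bonded to O4 and N8, each of which is an end of a forming or breaking bond.

What would one guess from that alone? The forecaster pictured C9 as taking on positive character at the transition state. It reasoned that an amino group on C9 would spread this charge over a further heteroatom. The forecaster thought that the same group would also stabilise the reactant, and it judged that this effect should weigh less than the help to the transition state. The amino member was therefore expected to have the barrier below the other, by a small margin.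

What has to be fixed before an energy can be quoted? Here energies are given in electronic energy at B3LYP-D3/TZVP in the gas phase, unless something else is named, and a barrier is counted from the reactant as the data set optimised it on its own. The energies are the RGD1 data set's own, at B3LYP-D3/TZVP; the set assigned each saddle point to its reaction with a trained classifier and reports no path followed from any of them at a DFT level; bond orders and charges are ours, at B3LYP-D3(BJ)/def2-SVP on the data set's geometries.

How do the two barriers stand? The calculation gives that the barrier in electronic energy at B3LYP-D3/TZVP in the gas phase (above the reactant as the data set optimised it on its own) of the amino member lies 4.6 kcal/mol above that of the hydrogen member. On the two barriers: the blind forecast that the amino member would have the lower barrier does not hold: the barrier in electronic energy at B3LYP-D3/TZVP in the gas phase (above the reactant as the data set optimised it on its own) for the amino member, 73.5 kcal/mol, is higher than that for the hydrogen member, 68.9 kcal/mol. On the size of the gap: the blind forecast of 4.0 kcal/mol for the gap by which the amino member would lie below the other, both barriers taken in electronic energy at B3LYP-D3/TZVP in the gas phase (above the reactant as the data set optimised it on its own), came out 8.6 kcal/mol too large.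

What do the two saddle points look like? For that one must know what is counted: bond orders are Wiberg bond orders in the IAO basis, at B3LYP-D3(BJ)/def2-SVP on the data set's geometries. The group stands on C9, next to both O4 and N8. For the hydrogen member the calculation finds that N3-N8 is further along than O4-N3 at the transition state of the hydrogen member. With the amino group in place, at the transition state of the amino member, O4-N3 is less advanced than N3-N8. On the position of the saddle point between the two sides, the transition state is central in both members. Set side by side, the two members are about the same in the mean share of their change in bond order that the two forming and breaking bonds have made, the share of its change in bond order that O4-N3 has made, the share of its change in bond order that N3-N8 has made and the synchronicity, all at the transition state.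

What remains to be asked is the energy of the product side, and there the calculation finds that the reaction energy in electronic energy at B3LYP-D3/TZVP in the gas phase (between the molecules of the two sides, each as the data set optimised it on its own) for the amino member, 31.4 kcal/mol, is higher than that for the hydrogen member, 25.9 kcal/mol.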